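`C/[N:6]=[N+:2](\C)[N-:9]C(=O)C(F)(F)F.C1CC1[CH:7]=[CH2:3]>>C[N:6]1[N:2](C)[N:9](C(=O)C(F)(F)F)[CH2:3][C@@H:7]1C1CC1`

`C/[N:6]=[N+:2](\C)[N-:9]C(=O)C(F)(F)F.CC(=O)O[CH:7]=[CH2:3]>>CC(=O)O[C@H:7]1[N:6](C)[N:2](C)[N:9](C(=O)C(F)(F)F)[CH2:3]1`

The pair shown is made of two reactions of a single class: from left to right as drawn, a 1,3-dipolar cycloaddition of an azimine to an alkene each time.

Both members have the same azimine on the left-hand side: a chain of N6, N2 and N9 in which N6 carries a methyl group and a double bond to N2, N2 carries the second methyl group and a formal positive charge, and N9 carries a formal negative charge and the trifluoroacetyl group. The second molecule on the left-hand side of both members is an alkene with a C7-C3 double bond, in which C3 is a methylene end and C7 bears one hydrogen and one substituent. The right-hand side of each reaction is a single molecule, a five-membered ring running through N6, N2, N9, C3 and C7 and back to N6, with no formal charges. This ring holds two bonds that the left-hand side lacks: N6-C7 and N9-C3. N6-N2 drops to a single bond, and C7-C3 drops to a single bond.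

The one group that is changed is the substituent on C7. In the cyclopropyl member it is a cyclopropyl ring, attached through one ring carbon; in the acetoxy member it is an acetoxy group, attached through its single-bonded oxygen, with the carbonyl carbon one atom beyond. On the left-hand side this group is attached to C7 as an atom of the double bond, and on the right-hand side to C7 as a ring atom bonded to N6 and C3: in each member and on each side, directly on an atom whose bonds change.

Both reaction energies are defined alike: the difference between the separate, relaxed molecules of the two sides, with the left-hand side subtracted; neither the kind of energy nor the medium changes: each number is an electronic reaction energy in the gas phase; reactants and products keep the structures optimised at B3LYP-D3(BJ)/def2-SVP, at whichever level their energy is computed; two reaction energies within 1.0 kcal/mol of each other are too close to call; otherwise the more negative one is named as the lower.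

The reaction energies at B3LYP/def2-SVP are -33.3 kcal/mol (the cyclopropyl member) and -39.5 kcal/mol (the acetoxy member): a difference of 6.2 kcal/mol, and the acetoxy member lies lower.

At B3LYP-D3(BJ)/def2-SVP, -42.8 kcal/mol is computed as the reaction energy of the cyclopropyl member, -48.1 kcal/mol as that of the acetoxy member; the difference comes to 5.3 kcal/mol, and the lower value belongs to the acetoxy member.

The acetoxy member's reaction energy less the cyclopropyl member's equals the energy of an exchange on paper, in which the acetoxy member's reaction runs forwards and the cyclopropyl member's backwards.

Between B3LYP/def2-SVP and B3LYP-D3(BJ)/def2-SVP the shifts in reaction energy are -9.5 kcal/mol for the cyclopropyl member, -8.6 kcal/mol for the acetoxy member; with its sign, the difference is -6.2 kcal/mol before and -5.3 kcal/mol after the change, 0.9 kcal/mol apart.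

For 289 pairs from 214 reactions of the class, a reaction energy shifts by 9.4 kcal/mol in the median, a difference by 0.5 kcal/mol (sizes only); eight in ten differences change by 1.1 kcal/mol at most; a lower member can be named at B3LYP/def2-SVP in 217 pairs: at B3LYP-D3(BJ)/def2-SVP the same member is lower in 202, the other in none, and the call is too close in 15; that count includes this pair.

Given a further pair from this class, take the difference at B3LYP-D3(BJ)/def2-SVP to be its value at B3LYP/def2-SVP: within 1.1 kcal/mol of that value eight times out of ten; in 202 of the 217 ranked pairs the lower member stays the same; single reaction energies are shifted at least twice as much, 9.4 kcal/mol against 0.5 kcal/mol in the median; what is measured is the change of level, not the error of either level.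

In this pair the difference changes by 0.9 kcal/mol, within the rule's 1.1 kcal/mol; and the acetoxy member keeps the lower reaction energy from B3LYP/def2-SVP to B3LYP-D3(BJ)/def2-SVP.

How often such an estimate holds was counted on some computed cases of the class; for further cases it may hold less often.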